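`C/[N:6]=[N+:5](\C)[N-:1]c1ccccc1Cl.[CH:9]#[CH:2]>>C[N:6]1[N:5](C)[N:1](c2ccccc2Cl)[CH:2]=[CH:9]1`

`C/[N:6]=[N+:5](\C)[N-:1]C(=O)C(F)(F)F.[CH:9]#[CH:2]>>C[N:6]1[N:5](C)[N:1](C(=O)C(F)(F)F)[CH:2]=[CH:9]1`

The pair shown is made of two reactions of a single class: from left to right as drawn, a 1,3-dipolar cycloaddition of an azimine to an alkyne each time.

Same in both reactions: the left-hand side is an azimine, the chain N6, N5, N1 with a methyl group on N6 and one on N5, plus the alkyne, whose two carbons are C9 and C2, each carrying one hydrogen. On that side N5 has a formal plus and N1 a formal minus. The right-hand side is one molecule, a five-membered ring running N6, N5, N1, C2, C9 and back to N6, with no formal charges. Two bonds form, N6-C9 and N1-C2; those are what the right-hand side has and the left-hand side lacks. What is gone: the double bond between N6 and N5, as N6-N5 drops to a single bond, and the triple bond of the alkyne, as C9-C2 is drawn double on the right. Now the one thing that differs: the group on N1. In the 2-chlorophenyl member it is a phenyl ring bound to N1 through a ring carbon, with the chlorine on the neighbouring ring carbon. In the trifluoroacetyl member it is bound to N1 through the carbonyl carbon, with the three fluorines on the carbon beyond that. On both sides of each reaction this group sits directly on N1, one of the atoms that takes a new bond.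

The four reaction energies are electronic energies, computed at B3LYP-D3(BJ)/def2-SVP; the structures of reactants and products were optimised once, in the gas phase, and both media use them; a reaction energy is, for both members, the difference between the separate, relaxed molecules of the two sides, left-hand side subtracted from right-hand side; two reaction energies within 1.0 kcal/mol of each other are too close to call; otherwise the more negative one is named as the lower.

The reaction energies in the gas phase are -57.4 kcal/mol (the 2-chlorophenyl member) and -64.6 kcal/mol (the trifluoroacetyl member); the two differ by 7.2 kcal/mol, with the trifluoroacetyl member the lower.

For the reaction energy in a conductor-like polarizable continuum model of acetonitrile the calculation returns -51.0 kcal/mol for the 2-chlorophenyl member and -56.0 kcal/mol for the trifluoroacetyl member, so that the trifluoroacetyl member lies 5.0 kcal/mol lower.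

The difference, the trifluoroacetyl member's reaction energy less the 2-chlorophenyl member's, is itself a reaction energy: that of a formal exchange, the trifluoroacetyl member's reaction run forwards and the 2-chlorophenyl member's run backwards.

The step from the gas phase to the conductor-like model of acetonitrile changes the reaction energy of the 2-chlorophenyl member by +6.4 kcal/mol and that of the trifluoroacetyl member by +8.6 kcal/mol; that takes the difference from -7.2 kcal/mol to -5.0 kcal/mol: a change of 2.2 kcal/mol.

Within the class (570 counted pairs from 377 reactions), this change of medium shifts a reaction energy by 6.7 kcal/mol and the difference within a pair by 1.4 kcal/mol, median sizes; in eight pairs out of ten the difference changes by at most 3.1 kcal/mol; 447 pairs can be ranked in the gas phase, and in the conductor-like model of acetonitrile the ranking is unchanged in 399, reversed in 4 and lost, as too close, in 44; that count includes this pair.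

On a further pair from this class, carry the difference in the gas phase over unchanged; eight times out of ten the difference in the conductor-like model of acetonitrile lies within 3.1 kcal/mol of that; in 399 of the 447 ranked pairs the lower member stays the same; for a single reaction energy the median shift is 6.7 kcal/mol, two times the difference's 1.4 kcal/mol or more; agreement between the two settings is counted; the accuracy of the continuum model is a separate matter.

Carried over unchanged, this pair's difference would be off by 2.2 kcal/mol, within the 3.1 kcal/mol allowed; in the gas phase as in the conductor-like model of acetonitrile, the lower reaction energy belongs to the trifluoroacetyl member.

How often such an estimate holds was counted on some computed cases of the class; for further cases it may hold less often.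

With the geometries unchanged, a better level, ωB97M-V/def2-TZVP, gives gas-phase reaction energies of -58.0 kcal/mol for the 2-chlorophenyl member and -61.0 kcal/mol for the trifluoroacetyl member. In acetonitrile, by the same solvent shifts as above, they become -51.6 kcal/mol for the 2-chlorophenyl member and -52.4 kcal/mol for the trifluoroacetyl member, so there the two reaction energies are too close to rank.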